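Drawing first: `COC(OC)[C:7]#[N+:6][CH-:2][C:5](C)=[C:1](C)[CH3:8]>>COC(OC)/[CH:7]=[N:6]/[CH:2]=[C:5](/C)[C:1](C)=[CH2:8]`. C7 is the nitrile carbon. It carries a carbon with two methoxy groups, and it has no hydrogen yet. Next to it stands N6 with the formal plus charge, and then comes C2, which bears one hydrogen and the formal minus charge. C2 is bonded to C5, and C5 bears a methyl group. C5 is double-bonded to C1. C1 bears two methyl groups, and one of them is C8, which holds H8.

Which hydrogen moves? H8, from C8 to C7. I commit to that. H8-C7 forms. H8-C8 breaks. The chain between them changes its drawn bonds: C8-C1 rises to a double bond, C1-C5 drops to a single bond, C5-C2 rises to a double bond, and N6-C7 drops from a triple to a double bond. In the product C8 is a methylene end, C7 bears the former H8, and N6 and C2 carry no formal charge. That settles the name of the step.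

As drawn, from left to right, this step is a [1,6] shift of hydrogen from a methyl group, cis to the dipole on the far carbon of the vinyl group, to the nitrile carbon of a C-vinyl nitrile ylide, giving a 2-azatriene.

Now the energies. How high is the saddle point above the reactant? What is the reaction energy of the whole step? And how far do those two numbers differ from level to level?

The structures come from one place. The saddle point and the minima on both sides were optimised at B3LYP-D3(BJ)/def2-SVP, and every other level I use is a single point on those geometries.

The setting, unless another is named: electronic energy, B3LYP-D3(BJ)/def2-SVP, the gas phase, with a barrier measured from the reactant at its lowest located minimum.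

I start at the level of the geometry. The calculation gives a barrier of 12.6 kcal/mol in electronic energy above the reactant at its lowest located minimum at B3LYP-D3(BJ)/def2-SVP in the gas phase. For the whole step I write down a reaction energy of -22.7 kcal/mol in electronic energy between the reactant and the product, each at its lowest located minimum at B3LYP-D3(BJ)/def2-SVP in the gas phase. That pair is my reference.

Next on my list is B3LYP/def2-SVP, with the same basis set. This single point brings a barrier of 14.6 kcal/mol in electronic energy above the reactant at its lowest located minimum at B3LYP/def2-SVP//B3LYP-D3(BJ)/def2-SVP in the gas phase. The whole step comes to a reaction energy of -22.3 kcal/mol in electronic energy between the reactant and the product, each at its lowest located minimum at B3LYP/def2-SVP//B3LYP-D3(BJ)/def2-SVP in the gas phase. I set that barrier against my reference.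

In electronic energy in the gas phase, the change from B3LYP-D3(BJ)/def2-SVP to B3LYP/def2-SVP//B3LYP-D3(BJ)/def2-SVP raises the barrier, counted from the reactant at its lowest located minimum, by 2.0 kcal/mol.

Now I change functional and basis set together. Two names remain, M06-2X/def2-TZVP and ωB97X-D/def2-TZVP, and they share a basis set. I take them in that order. What stands at the saddle point this time? The single point at the first name yields a barrier of 16.7 kcal/mol in electronic energy above the reactant at its lowest located minimum at M06-2X/def2-TZVP//B3LYP-D3(BJ)/def2-SVP in the gas phase. From end to end of the step I note a reaction energy of -25.6 kcal/mol in electronic energy between the reactant and the product, each at its lowest located minimum at M06-2X/def2-TZVP//B3LYP-D3(BJ)/def2-SVP in the gas phase. Again I go back to the reference.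

In electronic energy in the gas phase, the change from B3LYP-D3(BJ)/def2-SVP to M06-2X/def2-TZVP//B3LYP-D3(BJ)/def2-SVP raises the barrier, counted from the reactant at its lowest located minimum, by 4.1 kcal/mol.

One name is left, and I ask it the same questions. Its single point brings a barrier of 14.7 kcal/mol in electronic energy above the reactant at its lowest located minimum at ωB97X-D/def2-TZVP//B3LYP-D3(BJ)/def2-SVP in the gas phase. The whole step comes to a reaction energy of -25.2 kcal/mol in electronic energy between the reactant and the product, each at its lowest located minimum at ωB97X-D/def2-TZVP//B3LYP-D3(BJ)/def2-SVP in the gas phase. One last look at the reference.

In electronic energy in the gas phase, the change from B3LYP-D3(BJ)/def2-SVP to ωB97X-D/def2-TZVP//B3LYP-D3(BJ)/def2-SVP raises the barrier, counted from the reactant at its lowest located minimum, by 2.1 kcal/mol.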